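Start with what sits where on the drawing. `CC(C)(C)[C:4]([CH:1]=[CH2:6])=[CH2:9]` carries a tert-butyl group on C4 and `c1ccc([C:4]([CH:1]=[CH2:6])=[CH2:9])cc1` carries a phenyl group in that same spot, and the partner in both is `N#C[C:2]#[CH:7]`, with its cyano group on C2. Drawn out, the tert-butyl member is `CC(C)(C)[C:4]([CH:1]=[CH2:6])=[CH2:9].N#C[C:2]#[CH:7]>>CC(C)(C)[C:4]1=[CH:1][CH2:6][CH:7]=[C:2](C#N)[CH2:9]1` and the phenyl member is `c1ccc([C:4]([CH:1]=[CH2:6])=[CH2:9])cc1.N#C[C:2]#[CH:7]>>N#C[C:2]1=[CH:7][CH2:6][CH:1]=[C:4](c2ccccc2)[CH2:9]1`. Two bonds form, C6-C7 and C9-C2, and a ring of six atoms closes. The changed group stands on C4, which forms no new bond, and C9 next door is one of the two carbons that does. In the new ring, C1-C4 rises to a double bond, while C4-C9 and C6-C1 each drop to a single bond and C2-C7 drops from a triple to a double bond.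

The forecaster reasoned that the cyano group left the partner short of electrons and that the barrier would depend on how rich in electrons the diene was. It thought that a phenyl group on C4 would push up the highest occupied level of the diene and would spread out positive charge building on C4. The tert-butyl group was thought to offer only a weaker push. The forecaster expected that group to get in the way next to C9. A flat phenyl ring could twist aside, it reasoned. It also expected the phenyl member to lose some conjugation on the way to the transition state, and it judged that this would offset part of the advantage. The forecaster concluded that the phenyl diene would have the lower barrier, and it guessed a figure for the gap.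

Unless something else is named, an energy here is an electronic energy at ωB97M-V/def2-TZVP on geometries from B3LYP-D3(BJ)/def2-SVP in the gas phase and a barrier is counted from the separated molecules. The blind forecast that the phenyl member would have the lower barrier does not hold: the barrier in electronic energy above the separated molecules at ωB97M-V/def2-TZVP//B3LYP-D3(BJ)/def2-SVP in the gas phase for the phenyl member, 18.3 kcal/mol, is higher than that for the tert-butyl member, 16.5 kcal/mol. As for the size of the gap, the blind forecast of 1.5 kcal/mol for the gap by which the phenyl member would lie below the other, both barriers taken in electronic energy above the separated molecules at ωB97M-V/def2-TZVP//B3LYP-D3(BJ)/def2-SVP in the gas phase, came out 3.3 kcal/mol too large. Side by side, the barrier in electronic energy above the separated molecules at ωB97M-V/def2-TZVP//B3LYP-D3(BJ)/def2-SVP in the gas phase of the phenyl member lies 1.8 kcal/mol above that of the tert-butyl member.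

Now to the transition states. The group on C4 stands next to C9, so the bond to look at is C9-C2, and then C6-C7. C9-C2 at the transition state of the tert-butyl member, 2.49 Å, is longer than C6-C7, 2.14 Å, and C6-C7 at the transition state of the phenyl member, 2.16 Å, is shorter than C9-C2, 2.49 Å.

Bond orders and charges come in next. Charges are IAO charges and bond orders are Wiberg bond orders in the IAO basis, at B3LYP-D3(BJ)/def2-SVP. At the transition state of the tert-butyl member, C6-C7 is further along than C9-C2. On how far the whole step has come, the transition state is early in both members. Across the reacting carbons, the two members are about the same in the C6-C7 distance, the C9-C2 distance, the charge on C6, the charge on C9, the charge on C7 and the charge on C2, all at the transition state.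

Looking at where the step ends, the reaction energy in electronic energy between the separate, relaxed molecules of the two sides at ωB97M-V/def2-TZVP//B3LYP-D3(BJ)/def2-SVP in the gas phase for the tert-butyl member, -70.8 kcal/mol, is lower than that for the phenyl member, -69.3 kcal/mol. Finally, the barrier in electronic energy above the separated molecules at B3LYP-D3(BJ)/def2-SVP in the gas phase for the tert-butyl member, 9.6 kcal/mol, is lower than that for the phenyl member, 12.2 kcal/mol.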